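The question is how high the barrier of the step `Fc1cccc([C:7]#[N+:8][O-:3])c1.CS[C:6]#[C:9]C>>CS[c:6]1[c:7](-c2cccc(F)c2)[n:8][o:3][c:9]1C` is, and what other values the same saddle point can carry.

In the nitrile oxide, C7 carries a meta-fluorophenyl group and is bonded to N8, which carries O3. On the alkyne, C6 carries the methylthio group and C9 a methyl group. The new bonds C7-C6 and O3-C9 close a five-membered ring. As drawn, from left to right, this step is a 1,3-dipolar cycloaddition of a nitrile oxide to an alkyne.

The forecaster reasoned that the meta-fluorophenyl group on C7 would lower the reactivity of the dipole only slightly. It reasoned that a substituent on both alkyne carbons would raise the barrier above that of a terminal alkyne. The forecaster expected the polarizability of sulfur to soften this somewhat. The forecaster argued that converting an alkyne pi bond and the formal triple bond of the dipole into two new sigma bonds within an aromatic heterocycle should be strongly downhill. It expected distortion of the two substituted carbons to offset part of this.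

The level is ωB97M-V/def2-TZVP//B3LYP-D3(BJ)/def2-SVP in the gas phase, the energies are given in electronic energy and a barrier is counted from the separated molecules, unless something else is named. The calculation finds a 14.3 kcal/mol barrier in electronic energy above the separated molecules at ωB97M-V/def2-TZVP//B3LYP-D3(BJ)/def2-SVP in the gas phase. The blind forecast of 14.0 kcal/mol for the barrier in electronic energy above the separated molecules at ωB97M-V/def2-TZVP//B3LYP-D3(BJ)/def2-SVP in the gas phase proved 0.3 kcal/mol too low, which counts as a hit.

The next question is what happens to this number when only the level of theory is changed. Level after level on the same structures (the saddle point and the minima on both sides, from B3LYP-D3(BJ)/def2-SVP), the barrier in electronic energy above the separated molecules in the gas phase reads 10.5 kcal/mol at B3LYP-D3(BJ)/def2-SVP, 8.8 kcal/mol at B3LYP-D3(BJ)/6-31G(d), 11.1 kcal/mol at PBE0-D3(BJ)/def2-SVP, 13.3 kcal/mol at PBE0-D3(BJ)/def2-TZVP and 14.3 kcal/mol at ωB97M-V/def2-TZVP. Three of these values can be set against the level that gave the geometry. A change of basis set comes first: with B3LYP-D3(BJ)/def2-SVP as the reference, B3LYP-D3(BJ)/6-31G(d)//B3LYP-D3(BJ)/def2-SVP gives a barrier, counted from the separated molecules, that is 1.7 kcal/mol lower, in electronic energy in the gas phase. A change of functional comes next: with B3LYP-D3(BJ)/def2-SVP as the reference, PBE0-D3(BJ)/def2-SVP//B3LYP-D3(BJ)/def2-SVP moves the barrier, counted from the separated molecules, by no more than 0.6 kcal/mol, in electronic energy in the gas phase: the two values count as about the same. A change of both comes third: with B3LYP-D3(BJ)/def2-SVP as the reference, PBE0-D3(BJ)/def2-TZVP//B3LYP-D3(BJ)/def2-SVP gives a barrier, counted from the separated molecules, that is 2.8 kcal/mol higher, in electronic energy in the gas phase.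

Last comes the medium: the barrier, counted from the separated molecules, rises by 2.2 kcal/mol on the way from the gas phase into a conductor-like polarizable continuum model of acetonitrile, at B3LYP-D3(BJ)/def2-SVP, in electronic energy. In the same solvent, the barrier, counted from the separated molecules, rises by 2.4 kcal/mol on the way from the gas phase into the SMD (solvation model based on density) continuum model of acetonitrile, at B3LYP-D3(BJ)/def2-SVP, in electronic energy. For a second solvent, the barrier, counted from the separated molecules, rises by 1.2 kcal/mol on the way from the gas phase into a conductor-like polarizable continuum model of toluene, at B3LYP-D3(BJ)/def2-SVP, in electronic energy. In that solvent too, the barrier, counted from the separated molecules, rises by 2.1 kcal/mol on the way from the gas phase into the SMD (solvation model based on density) continuum model of toluene, at B3LYP-D3(BJ)/def2-SVP, in electronic energy.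

The step leads to `CSc1c(-c2cccc(F)c2)noc1C`. The path closes with a reaction energy of -75.4 kcal/mol in electronic energy between the minima at the two ends of the path at B3LYP-D3(BJ)/def2-SVP in the gas phase. The same path shows a reaction energy of -80.8 kcal/mol in electronic energy between the minima at the two ends of the path at ωB97M-V/def2-TZVP//B3LYP-D3(BJ)/def2-SVP in the gas phase. The two sides have a reaction energy of -85.2 kcal/mol in electronic energy between the separate, relaxed molecules of the two sides at ωB97M-V/def2-TZVP//B3LYP-D3(BJ)/def2-SVP in the gas phase. The blind forecast of -61.0 kcal/mol for the reaction energy in electronic energy between the separate, relaxed molecules of the two sides at ωB97M-V/def2-TZVP//B3LYP-D3(BJ)/def2-SVP in the gas phase proved 24.2 kcal/mol too high.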